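Look at what the two molecules carry. In `C[C:6](C)=[C:8]=O`, C6 bears two methyl groups and is double-bonded to C8, which bears the oxygen. In `BrC=[C:7]=[O:5]`, C7 is double-bonded to O5 and to a carbon that bears the bromine. Here is the whole step, as drawn: `C[C:6](C)=[C:8]=O.BrC=[C:7]=[O:5]>>C[C:6]1(C)[C:8](=O)[O:5]/[C:7]1=C\Br`. As drawn, from left to right, this step is a [2+2] cycloaddition of two ketenes to a 4-alkylidene beta-lactone (the diketene type). What changes? C6-C7 forms and C8-O5 forms, while C6-C8 drops to a single bond and C7-O5 drops to a single bond. The product holds a four-membered ring with both methyl groups on one ring carbon.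

What might you expect from the structures alone? The forecaster reasoned that the two methyl groups made C6 electron rich. It reasoned that the bromine made C7 strongly electrophilic. The forecaster thought that this pairing would lower the barrier. The forecaster reasoned that the cumulated double bonds would give way to ordinary single bonds, an ester carbonyl and a vinyl ether double bond. It judged that the ring would carry a penalty, and it expected the step to run downhill.

So how high is the barrier? Settle the convention before any number: unless something else is named, an energy here is an electronic energy at ωB97M-V/def2-TZVP on geometries from B3LYP-D3(BJ)/def2-SVP in the gas phase, and a barrier is counted from the separated molecules. The calculation lands on a barrier in electronic energy above the separated molecules at ωB97M-V/def2-TZVP//B3LYP-D3(BJ)/def2-SVP in the gas phase that comes to 10.2 kcal/mol. As for the height of the climb, the blind forecast of 25.0 kcal/mol for the barrier in electronic energy above the separated molecules at ωB97M-V/def2-TZVP//B3LYP-D3(BJ)/def2-SVP in the gas phase lies 14.8 kcal/mol over the calculated value.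

Now walk through the kinds of energy. The next stop is a barrier in electronic energy with zero-point energy above the separated molecules at ωB97M-V/def2-TZVP//B3LYP-D3(BJ)/def2-SVP in the gas phase that comes to 11.8 kcal/mol. Then comes a barrier in enthalpy above the separated molecules at ωB97M-V/def2-TZVP//B3LYP-D3(BJ)/def2-SVP in the gas phase that comes to 10.9 kcal/mol. After that you meet a barrier in free energy (harmonic, 1 atm) above the separated molecules at ωB97M-V/def2-TZVP//B3LYP-D3(BJ)/def2-SVP in the gas phase that comes to 24.8 kcal/mol.

What about the soft vibrations? The treatment of low modes after Grimme gives each vibration an entropy between that of a harmonic oscillator and that of a free rotor, closer to the rotor the softer the vibration, while zero-point energy and enthalpy stay harmonic. That treatment brings you to a barrier in free energy (low modes after Grimme, 1 atm) above the separated molecules at ωB97M-V/def2-TZVP//B3LYP-D3(BJ)/def2-SVP in the gas phase that comes to 25.1 kcal/mol. And the standard state? You arrive at a barrier in free energy (low modes after Grimme, 1 M) above the separated molecules at ωB97M-V/def2-TZVP//B3LYP-D3(BJ)/def2-SVP in the gas phase that comes to 23.2 kcal/mol. Its harmonic counterpart is a barrier in free energy (harmonic, 1 M) above the separated molecules at ωB97M-V/def2-TZVP//B3LYP-D3(BJ)/def2-SVP in the gas phase that comes to 22.9 kcal/mol.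

Now keep the structures fixed and change the method. On the geometries optimised at B3LYP-D3(BJ)/def2-SVP, the saddle point's and those of the minima on both sides, the barrier in electronic energy above the separated molecules in the gas phase comes to 9.9 kcal/mol at B3LYP-D3(BJ)/def2-SVP, 14.4 kcal/mol at B3LYP/6-31G(d), 6.2 kcal/mol at PBE0-D3(BJ)/def2-SVP, 10.6 kcal/mol at ωB97X-D/def2-SVP and 10.2 kcal/mol at ωB97M-V/def2-TZVP. What does each change amount to, one at a time? Going from B3LYP-D3(BJ)/def2-SVP to B3LYP/6-31G(d)//B3LYP-D3(BJ)/def2-SVP, in electronic energy in the gas phase, raises the barrier, counted from the separated molecules, by 4.5 kcal/mol. Next, going from B3LYP-D3(BJ)/def2-SVP to PBE0-D3(BJ)/def2-SVP//B3LYP-D3(BJ)/def2-SVP, in electronic energy in the gas phase, lowers the barrier, counted from the separated molecules, by 3.7 kcal/mol. Then, going from B3LYP-D3(BJ)/def2-SVP to ωB97X-D/def2-SVP//B3LYP-D3(BJ)/def2-SVP, in electronic energy in the gas phase, moves the barrier, counted from the separated molecules, by 0.7 kcal/mol, which counts as about the same.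

Where does the step lead? The path ends at a reaction energy of -33.6 kcal/mol in electronic energy between the minima at the two ends of the path at ωB97M-V/def2-TZVP//B3LYP-D3(BJ)/def2-SVP in the gas phase. You also find a reaction energy of -31.1 kcal/mol in electronic energy between the minima at the two ends of the path at B3LYP-D3(BJ)/def2-SVP in the gas phase. The calculation also has a reaction energy of -37.1 kcal/mol in electronic energy between the separate, relaxed molecules of the two sides at ωB97M-V/def2-TZVP//B3LYP-D3(BJ)/def2-SVP in the gas phase. The blind forecast of -24.0 kcal/mol for the reaction energy in electronic energy between the separate, relaxed molecules of the two sides at ωB97M-V/def2-TZVP//B3LYP-D3(BJ)/def2-SVP in the gas phase lies 13.1 kcal/mol over the calculated value.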